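The bonds to be made and broken are read from the labels of the reaction as drawn: `c1ccc([C@@H:7]2[CH:9]=[CH:8][CH2:1][N:2]=[N:6]2)nc1>>c1ccc(/[CH:7]=[CH:9]\[CH:8]=[CH2:1])nc1.[N:6]#[N:2]`.

The step drawn here, read from left to right, is a retro-Diels-Alder loss of dinitrogen from a 3,6-dihydropyridazine to a diene.

What is the reactant? It is a single molecule, a six-membered ring of C7, C9, C8, C1, N2 and N6. N2 and N6 are joined by a double bond, and C9 and C8 by another. C7 and C1 are the two saturated ring carbons, and each is bonded to one ring nitrogen: C7 to N6, C1 to N2.

What sits at the ring carbons? C1 is a methylene group with two hydrogens and no substituent. C7 is a stereocentre carrying one hydrogen and a pyridine ring, attached through the pyridine carbon next to the pyridine nitrogen. C9 and C8 bear one hydrogen each. The pyridine ring has no labelled atom, and none of its bonds changes.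

Which bonds are lost? Two of them: C7-N6 breaks and C1-N2 breaks. These are the two links that hold the nitrogen pair in the ring.

Which bonds change their order? No two atoms that are apart in the reactant become bonded. C7-C9 rises to a double bond, C8-C1 rises to a double bond, and C9-C8 drops to a single bond. N2-N6 rises to a triple bond.

What is new in the products? There are two molecules. N2 and N6 stand free as dinitrogen, `N#N`. The other is the open-chain diene `[CH2:1]=[CH:8]/[CH:9]=[CH:7]\c1ccccn1`, where C1 is a terminal methylene group and C7 bears one hydrogen and the pyridine ring, drawn cis to C8.

The geometries come from B3LYP-D3(BJ)/def2-SVP; the barriers, electronic energies in the gas phase, count from the reactant at its lowest located minimum. This step's barrier reads 9.3 kcal/mol at B3LYP-D3(BJ)/def2-SVP and 8.1 kcal/mol at B3LYP-D3(BJ)/def2-TZVP, a move by -1.2 kcal/mol. Its class, 326 steps computed alike, has a median of -1.7 kcal/mol for that change, with eight of ten from -2.0 kcal/mol to -1.2 kcal/mol: this step lies at the upper edge of that span. In eight of ten or more of these steps the class's median, added to the barrier at B3LYP-D3(BJ)/def2-SVP, gave the barrier at B3LYP-D3(BJ)/def2-TZVP to within 0.5 kcal/mol: on a next step of the class computed alike allow for that much. Held against this step: the sum, 7.6 kcal/mol, lies 0.5 kcal/mol from the barrier at B3LYP-D3(BJ)/def2-TZVP, 8.1 kcal/mol: inside the allowance.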